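`C[C:6](C)(/[CH:9]=[CH:2]/c1cccc([N+](=O)[O-])c1)[S:8][C:4]#[N:7]`

A: Six atoms make up the ring in which the bonds change: C6, S8, C4, N7, C2 and C9. The step as drawn is `C[C:6](C)(/[CH:9]=[CH:2]/c1cccc([N+](=O)[O-])c1)[S:8][C:4]#[N:7]>>C[C:6](C)=[CH:9][C@@H:2](c1cccc([N+](=O)[O-])c1)[N:7]=[C:4]=[S:8]`.
B: Walk me round the left side.
A: C6 carries two methyl groups and is bonded to S8 and to C9. C9 is joined to C2 by a double bond, and C2 carries the benzene ring with its nitro group in the meta position. S8 bears C4, and C4 is triply bonded to N7.
B: And the right side?
A: N7 now sits on C2, and C4 links N7 to S8 by two double bonds. C6 and C9 share a double bond, and C6 keeps its two methyl groups. C2 has become a stereocentre.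
A: The step drawn here, read from left to right, is a [3,3]-sigmatropic rearrangement of an allylic cyanate or thiocyanate to an isocyanate or isothiocyanate.
B: Which bonds does that drawing ask for?
A: N7-C2 forms and S8-C6 breaks. C6-C9 rises to a double bond, C9-C2 drops to a single bond and C4-S8 rises to a double bond. The triple bond between N7 and C4 becomes a double bond.
B: What are the terms for the numbers on this path?
A: Energies are given in electronic energy at B3LYP-D3(BJ)/def2-SVP in the gas phase and a barrier is counted from the minimum at the reactant end of the path, unless something else is named. The bond orders are of Wiberg's kind, in the IAO basis.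
B: Take me along the path. Which bonds do I watch?
A: Watch S8-C6 and N7-C2: once 25% of the stretch of the path in which the bonds change lies behind, the electronic energy at B3LYP-D3(BJ)/def2-SVP in the gas phase has come to 9.6 kcal/mol above the minimum at the reactant end of the path; N7-C2 measures 2.67 Å (bond order 0.06), S8-C6 measures 2.44 Å (0.48).
B: Do those two bonds change together, or one after the other?
A: Along the path S8-C6 changes before N7-C2.
B: At which places on the stretch?
A: S8-C6 is half changed at 29% of the stretch of the path in which the bonds change, and N7-C2 is half changed at 75% of that stretch.
B: Where does the transition state lie?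
A: 64% of that stretch lies before the transition state. The two forming and breaking bonds have made 57% of their change in bond order at the transition state, on average: by that measure (under 40% early, over 60% late) it is central; where it lies on the way, in per cent of the stretch, is another measure.
B: How high does the path climb to reach it?
A: The climb comes out as a barrier of 14.5 kcal/mol above the minimum at the reactant end of the path, in electronic energy at B3LYP-D3(BJ)/def2-SVP in the gas phase. Beside it stands a barrier of 23.7 kcal/mol above the minimum at the reactant end of the path, in electronic energy at ωB97M-V/def2-TZVP//B3LYP-D3(BJ)/def2-SVP in the gas phase.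
B: Which of the two bonds has come further at that saddle point?
A: At the transition state, S8-C6 is further along than N7-C2.
B: And what do S8-C6 and N7-C2 look like there?
A: Once 64% of the stretch of the path in which the bonds change lies behind, the electronic energy at B3LYP-D3(BJ)/def2-SVP in the gas phase has come to 14.5 kcal/mol above the minimum at the reactant end of the path; N7-C2 measures 2.17 Å (bond order 0.29), S8-C6 measures 2.98 Å (0.13). From the point at 64% of that stretch the energy has 21.9 kcal/mol yet to fall to the minimum at the product end of the path. In the calculation the step has a -7.4 kcal/mol reaction energy between the minima at the two ends of the path, in electronic energy at B3LYP-D3(BJ)/def2-SVP in the gas phase. B3LYP-D3(BJ)/def2-SVP puts this step's reaction energy too low: on the same geometries ωB97M-V/def2-TZVP gives -1.2 kcal/mol.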